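The bonds to make and break, named by atom label, stand in this drawing: `COC(=O)C[c:11]1[n:8][n:4][cH:10][n:2][n:9]1.C[C:7]#[CH:5]>>COC(=O)C[C@@:11]12[N:8]=[N:4][C@@H:10]([N:2]=[N:9]1)[C:7](C)=[CH:5]2`. As drawn, from left to right, this step is a Diels-Alder reaction of an azine with an alkyne.

Two bonds form, C11-C5 and C10-C7, and no pair of atoms bonded on the left side of the drawing comes apart on the right. The azine is a tetrazine, a ring of six atoms with four nitrogens and two carbons. C11 and C10 are its two carbons: C11 carries a methylene bearing a methyl ester group, and C10 carries a hydrogen. The alkyne is propyne, with its triple bond between C7, which carries the methyl group, and C5, which carries a hydrogen. C11-N8, C11-N9, N2-C10 and N4-C10 each drop to a single bond. N8-N4 and N9-N2 each rise to a double bond. C5-C7, the triple bond of propyne, is a double bond in the product. The product is a bicycle with C11 and C10 as its bridgeheads, and three bridges of two atoms each run between them: N8 and N4, N9 and N2, C5 and C7.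

A reaction energy is the difference between the separate, relaxed molecules of the two sides; all energies are electronic energies in the gas phase; both levels are run on one set of geometries, from B3LYP-D3(BJ)/def2-SVP. For this step the calculation gives a reaction energy of -32.5 kcal/mol at B3LYP/def2-SVP and of -40.6 kcal/mol at B3LYP-D3(BJ)/def2-SVP; that is a shift of -8.1 kcal/mol. Over 182 counted steps of this class, shifts run from -11.0 kcal/mol to -6.9 kcal/mol in eight cases of ten, with a median of -8.8 kcal/mol; this step, one of those counted, lies inside that span. Given a further step of the class, the reaction energy at B3LYP-D3(BJ)/def2-SVP is estimated as the one at B3LYP/def2-SVP less 8.8 kcal/mol, with a margin of 2.2 kcal/mol (how far that span reaches from its median); such a margin covers the move from one level to the other and says nothing of the error left at the second. Applied to this step, the rule turns -32.5 kcal/mol into -41.3 kcal/mol (less 8.8 kcal/mol); the value computed at B3LYP-D3(BJ)/def2-SVP is -40.6 kcal/mol, 0.7 kcal/mol away, inside the margin; if the 8.8 kcal/mol is left out, the gap comes to 8.1 kcal/mol.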